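Begin at the reactant end of the path, before any bond has started to change. What do you have in front of you? The reaction as drawn is `CC(C)(C)[C@:1]1(C)[CH:3]=[CH:2][O:6]1>>CC(C)(C)/[C:1](C)=[CH:3]/[CH:2]=[O:6]`. The step drawn here, read from left to right, is a four-electron ring opening of a 2H-oxete.

Now read the left-hand structure atom by atom. The ring has four members, in the order C1, C3, C2, O6. O6 is bonded to both C1 and C2. What sits at C1? It is a saturated carbon with four different neighbours: O6, C3, a methyl group and a tert-butyl group. It bears no hydrogen, and the drawing gives it a defined configuration. The central carbon of the tert-butyl group, right next to C1, carries three methyl groups and no hydrogen. And the other two ring carbons? C2 and C3 share the double bond of the ring, and each carries one hydrogen and no other group.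

Which bond has to go? Compare the neighbours of O6 on the two sides. On the left it has two, C1 and C2; on the right it has one, C2. O6-C1 breaks. That is the one bond of the step that breaks, and no bond forms between atoms that were apart. What happens to the other three ring bonds? O6-C2 rises to a double bond. C2 is then the carbon of an aldehyde group, with its one hydrogen. C2-C3 drops to a single bond. C3-C1 rises to a double bond.

What stands at the right-hand end? An open chain of the same four atoms, C1, C3, C2, O6, with a double bond at each end of the chain and a single bond in the middle. C1 now has three neighbours: C3, the methyl group and the tert-butyl group. How does the new double bond lie as drawn? On C1 the methyl group stands on the same side as C2, and the tert-butyl group stands on the opposite side. One molecule goes in and one comes out, with the same atoms on both sides.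

How far a bond has come means the share that it has made of its change in Wiberg bond order between the path's two ends; energies are electronic, at B3LYP-D3(BJ)/def2-SVP, in the gas phase, counted from the minimum at the reactant end of the path. The barrier comes to 23.9 kcal/mol, the reaction energy to -25.8 kcal/mol. At the saddle point O6-C1 measures 2.10 Å (bond order 0.41). The 209 steps of its class, computed alike, have a median of 48% for how far the breaking bond has come at the saddle point, and eight of ten lie between 45% and 57%; here it is 59%: this step lies over the upper end of that span. Of these steps the half with a reaction energy of -27.6 kcal/mol or under has its saddle points at a median of 48%, the other half at 50%: 2 points apart, the more downhill half the less far along, but step by step the tie is weak (a correlation of +0.23 between reaction energy and progress; under +0.50): in this class the two halves do not part clearly; this step is of the less downhill half. Its class beside two others computed alike, in the order of their median reaction energies; each gives that median and the median of how far the bonds have come at the saddle points: 166 steps of the kind an intramolecular Diels-Alder reaction: -36.3 kcal/mol, 35%; this step's own class, 209 steps: -27.6 kcal/mol, 48%; 210 steps of the kind an electrocyclic ring opening of a cyclobutene: -9.5 kcal/mol, 45%. Eight of ten or more of the steps of this step's class keep within 9 points of its median; allow for as much on a next step of the class.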